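Let us put on the board what the forecaster had in front of it: the structures, the bonds that change, the level, the medium and what was asked. It had no number from the calculation, so everything it said came from reading the drawing. Here is that drawing: `COC(=O)[N:9]=[N+:8]=[N-:6].c1coc(C[C:4]#[CH:5])n1>>COC(=O)[n:9]1[n:8][n:6][c:4](Cc2ncco2)[cH:5]1`. As drawn, from left to right, this step is a 1,3-dipolar cycloaddition of an azide to an alkyne. Partner A is `COC(=O)[N:9]=[N+:8]=[N-:6]`, which bears N6, N8 and N9, and partner B is `[CH:5]#[C:4]Cc1ncco1`, which bears C4 and C5.

Let us read the atoms off slowly. N9 carries the ester group, N8 is the middle nitrogen of the chain and N6 is its free end. In partner B, C5 is the terminal alkyne carbon, the one with the hydrogen, and C4 is the internal one, which carries the methylene link to the other ring. Two bonds form, N9-C5 and N6-C4. The product has a five-membered ring with three nitrogens in a row.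

Now the forecaster's reasoning. The forecaster reasoned that the ester group on N9 would pull electron density out of the azide. It reasoned that the alkyne would be an unactivated partner. The forecaster argued that N6 should be the electrophilic end of the azide and, probably mistakenly, that C4 should be the more nucleophilic alkyne carbon; in an alkyne of this kind that is usually the terminal carbon, C5. The forecaster expected N6-C4 to be the shorter bond and N9-C5 the longer one, since the ester group should deactivate N9 and, on the forecaster's reading of the alkyne, C5 would be the less nucleophilic carbon. The forecaster reasoned that an unactivated alkyne should demand a climb and that the ester group should ease it somewhat. A figure for the barrier above the complex of the two partners would come from weighing those two influences. The forecaster assumed a strongly exothermic step and concluded that the saddle point should be early, with both new bonds still long.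

So what does the calculation hand us? We begin with the motion at the saddle point. The structure it locates carries a single imaginary frequency of 355i cm-1. Along the path the bonds change in one stage. N9-C5 makes up 30% of the stretching of the two forming bonds in the imaginary mode, and N6-C4 makes up 70% of the stretching of the two forming bonds in the imaginary mode.

Now the geometry, one side of the new ring at a time. On the ester side, the optimised structure has N9-C5 measuring 2.20 Å at the transition state. The forecast of 2.30 Å for N9-C5 was 0.10 Å too long, which counts as a hit. Across the ring, we find N6-C4 measuring 2.17 Å. The forecast of 2.15 Å for N6-C4 was 0.02 Å too short, which counts as a hit. Setting the two side by side on the board, N9-C5 at the transition state, 2.20 Å, and N6-C4, 2.17 Å, are about the same. For a yardstick, the path ends with N9-C5 measuring 1.37 Å at the product end of the path and N6-C4 measuring 1.38 Å.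

How far have the bonds come at the saddle point? Lengths alone leave that open, so we turn to bond orders, and the charges are IAO charges and the bond orders are of Wiberg's kind, in the IAO basis, at B3LYP-D3(BJ)/def2-SVP. The saddle point shows a bond order of 0.26 for N9-C5 at the transition state and a bond order of 0.30 for N6-C4. Inside the partners, the same structure shows a bond order of 2.17 for N8-N6 and a bond order of 2.54 for C5-C4. N9-C5 has made 22% of its change in bond order, and N6-C4 has made 23% of its change in bond order. The two forming bonds have made 23% of their change in bond order on average. At the transition state, N6-C4 and N9-C5 are about equally far along. The blind forecast that the transition state would be early holds: the saddle point is early.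

Next we ask about the charge across the gap between the two molecules. Partner A has taken up 0.07 e of charge at the transition state, and partner B has given up 0.07 e of charge at the transition state.

That leaves the energies, and we need the convention on the board: the level is ωB97M-V/def2-TZVP//B3LYP-D3(BJ)/def2-SVP in the gas phase, the energies are given in electronic energy and a barrier is counted from the complex of the two partners, unless something else is named. Bending the two molecules into shape has its price, and for the azide the calculation gives 20.1 kcal/mol of electronic energy to distort partner A into its transition-state shape at B3LYP-D3(BJ)/def2-SVP in the gas phase. The alkyne needs 6.9 kcal/mol of electronic energy to distort partner B into its transition-state shape at B3LYP-D3(BJ)/def2-SVP in the gas phase. Against these stands an electronic interaction energy of -13.5 kcal/mol between the two distorted partners at the transition state at B3LYP-D3(BJ)/def2-SVP in the gas phase. Over the whole step, the calculation gives a reaction energy of -60.6 kcal/mol between the minima at the two ends of the path, in electronic energy at ωB97M-V/def2-TZVP//B3LYP-D3(BJ)/def2-SVP in the gas phase.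

How high, then, is the saddle point? Level after level on the same structures (the saddle point and the minima on both sides, from B3LYP-D3(BJ)/def2-SVP), the barrier in electronic energy above the complex of the two partners in the gas phase reads 22.8 kcal/mol at B3LYP-D3(BJ)/def2-SVP, 23.6 kcal/mol at B3LYP-D3(BJ)/def2-TZVP, 29.0 kcal/mol at M06-2X/def2-TZVP, 22.7 kcal/mol at PBE0-D3(BJ)/def2-TZVP and 26.8 kcal/mol at ωB97M-V/def2-TZVP. The blind forecast of 24.0 kcal/mol for the barrier in electronic energy above the complex of the two partners at ωB97M-V/def2-TZVP//B3LYP-D3(BJ)/def2-SVP in the gas phase was 2.8 kcal/mol too low.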